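`[CH:7]#[N+:3][NH-:2].Cc1ccc([C:8]#[C:9]C)cc1`

I start with what sits on the reacting atoms. C7 carries one hydrogen and is triply bonded to N3. N3 has the formal positive charge. N2 has the formal negative charge and one hydrogen. On the other partner, C8 bears a benzene ring with a methyl group para to the alkyne. C9 bears a methyl group. I write the step down: `[CH:7]#[N+:3][NH-:2].Cc1ccc([C:8]#[C:9]C)cc1>>Cc1ccc(-[c:8]2[cH:7][n:3][nH:2][c:9]2C)cc1`. As drawn, from left to right, this step is a 1,3-dipolar cycloaddition of a nitrile imine to an alkyne. C7-C8 forms. N2-C9 forms as well. That closes a ring of five atoms, with the two substituents of the alkyne now on neighbouring ring carbons.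

Now I lay out what a forecaster expected from these structures alone. The forecaster reasoned that this small parent dipole had a small frontier gap to the alkyne. It reasoned that an internal alkyne would be less reactive than a terminal one. The forecaster concluded that the barrier should be low all the same. The reaction energy should be strongly negative. Two pi bonds would be traded for two new single bonds. The forecaster argued that the product would gain the stabilisation of a pyrazole and would shed the charge separation of the dipole.

I commit to one convention now. For everything that comes next, unless the sentence names something else, read every energy as electronic energy at ωB97M-V/def2-TZVP on geometries from B3LYP-D3(BJ)/def2-SVP in the gas phase and every barrier as measured from the complex of the two partners. I go to the saddle point with that in hand. The calculation finds a barrier that comes to 16.1 kcal/mol above the complex of the two partners, in electronic energy at ωB97M-V/def2-TZVP//B3LYP-D3(BJ)/def2-SVP in the gas phase. The blind forecast of 14.0 kcal/mol for the barrier in electronic energy above the complex of the two partners at ωB97M-V/def2-TZVP//B3LYP-D3(BJ)/def2-SVP in the gas phase turned out 2.1 kcal/mol too low.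

That is the bare electronic number, and I move on to the other kinds of energy one at a time. Zero-point energy is the vibrational energy a molecule keeps even in its lowest state. With that term I reach a barrier that comes to 16.3 kcal/mol above the complex of the two partners, in electronic energy with zero-point energy at ωB97M-V/def2-TZVP//B3LYP-D3(BJ)/def2-SVP in the gas phase. Next I write down a barrier that comes to 15.2 kcal/mol above the complex of the two partners, in enthalpy at ωB97M-V/def2-TZVP//B3LYP-D3(BJ)/def2-SVP in the gas phase. Then I turn to the harmonic treatment and find a barrier that comes to 19.3 kcal/mol above the complex of the two partners, in free energy (harmonic, 1 atm) at ωB97M-V/def2-TZVP//B3LYP-D3(BJ)/def2-SVP in the gas phase. Treating the low modes on their own terms, I land on a barrier that comes to 18.0 kcal/mol above the complex of the two partners, in free energy (low modes after Grimme, 1 atm) at ωB97M-V/def2-TZVP//B3LYP-D3(BJ)/def2-SVP in the gas phase. I switch the standard state and have a barrier that comes to 19.3 kcal/mol above the complex of the two partners, in free energy (harmonic, 1 M) at ωB97M-V/def2-TZVP//B3LYP-D3(BJ)/def2-SVP in the gas phase. One pairing remains: a barrier that comes to 18.0 kcal/mol above the complex of the two partners, in free energy (low modes after Grimme, 1 M) at ωB97M-V/def2-TZVP//B3LYP-D3(BJ)/def2-SVP in the gas phase.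

Now the level of theory. I keep the geometries and change only the single-point method. With the saddle point and the minima on both sides kept as optimised at B3LYP-D3(BJ)/def2-SVP, the barrier in electronic energy above the complex of the two partners in the gas phase comes to 15.3 kcal/mol at B3LYP-D3(BJ)/def2-SVP, 15.7 kcal/mol at B3LYP-D3(BJ)/def2-TZVP, 16.6 kcal/mol at M06-2X/6-311+G(d,p), 18.2 kcal/mol at ωB97X-D/def2-TZVP and 16.1 kcal/mol at ωB97M-V/def2-TZVP. I take the shifts one at a time, starting from the level that produced the geometries. For the same functional, with B3LYP-D3(BJ)/def2-SVP as the reference, B3LYP-D3(BJ)/def2-TZVP//B3LYP-D3(BJ)/def2-SVP moves the barrier, counted from the complex of the two partners, by no more than 0.4 kcal/mol, in electronic energy in the gas phase: the two values count as about the same. Switching functional, with B3LYP-D3(BJ)/def2-SVP as the reference, M06-2X/6-311+G(d,p)//B3LYP-D3(BJ)/def2-SVP gives a barrier, counted from the complex of the two partners, that is 1.3 kcal/mol higher, in electronic energy in the gas phase. One more functional remains to check: with B3LYP-D3(BJ)/def2-SVP as the reference, ωB97X-D/def2-TZVP//B3LYP-D3(BJ)/def2-SVP gives a barrier, counted from the complex of the two partners, that is 2.9 kcal/mol higher, in electronic energy in the gas phase.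

Last question: where does the step lead? The path ends with a reaction energy that comes to -103.9 kcal/mol between the minima at the two ends of the path, in electronic energy at ωB97M-V/def2-TZVP//B3LYP-D3(BJ)/def2-SVP in the gas phase. The blind forecast of -78.0 kcal/mol for the reaction energy in electronic energy between the minima at the two ends of the path at ωB97M-V/def2-TZVP//B3LYP-D3(BJ)/def2-SVP in the gas phase turned out 25.9 kcal/mol too high. I also note a reaction energy that comes to -99.9 kcal/mol between the minima at the two ends of the path, in electronic energy at B3LYP-D3(BJ)/def2-SVP in the gas phase.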